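Which bonds have to be made and broken, named by their atom labels, in `[CH2:9]=[S+:8][O-:3].C[C:4](C)=[CH:6]c1ccncc1>>C[C:4]1(C)[O:3][S:8][CH2:9][C@@H:6]1c1ccncc1`, and what stands at the reacting atoms?

As drawn, from left to right, this step is a 1,3-dipolar cycloaddition of a sulfine (a thiocarbonyl oxide) to an alkene.

Two bonds are made, C9-C6 and O3-C4. C9-S8 drops to a single bond, and C6-C4 drops to a single bond; neither pair of atoms comes apart. On the left stands the sulfine `[CH2:9]=[S+:8][O-:3]`: C9 is a methylene end doubly bonded to S8, S8 carries a formal positive charge and a single bond to O3, and O3 carries a formal negative charge. Beside it stands the alkene `C[C:4](C)=[CH:6]c1ccncc1`: C4 bears two methyl groups, and C6 bears one hydrogen and a pyridine ring, attached through the ring carbon para to the ring nitrogen. On the right stands `C[C:4]1(C)[O:3][S:8][CH2:9][C@@H:6]1c1ccncc1`, a saturated five-membered ring with no formal charges, running from O3 through S8, C9, C6 and C4 back to O3. The methylene end is now bonded to the carbon that bears the pyridine ring, and the oxygen to the carbon that bears the two methyl groups. C6 is a stereocentre in the product, drawn with one configuration.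

The geometries come from B3LYP-D3(BJ)/def2-SVP and stay the same at both levels; a reaction energy is the difference between the separate, relaxed molecules of the two sides; electronic energies in the gas phase are used throughout. This step's reaction energy is -36.1 kcal/mol at B3LYP/def2-SVP and -45.9 kcal/mol at B3LYP-D3(BJ)/def2-SVP, a shift of -9.8 kcal/mol. Over 512 counted steps of this class, the median shift is -9.6 kcal/mol and eight of ten fall between -11.6 kcal/mol and -7.4 kcal/mol; this step, one of those counted, lies inside that span. For a further step in this class, the estimate of the reaction energy at B3LYP-D3(BJ)/def2-SVP is the value at B3LYP/def2-SVP less 9.6 kcal/mol, with a margin of 2.2 kcal/mol, that span's farthest reach from its median; what the margin covers is the shift's spread among the counted steps, not the error of either level. Worked on this step, -36.1 kcal/mol less 9.6 kcal/mol makes -45.7 kcal/mol; the calculation at B3LYP-D3(BJ)/def2-SVP has -45.9 kcal/mol; the two values lie 0.2 kcal/mol apart, inside the margin. A basis as small as def2-SVP describes oxidised sulfur poorly. B3LYP-D3(BJ)/def2-SVP puts this step's reaction energy too low: on the same geometries ωB97M-V/def2-TZVP gives -38.0 kcal/mol.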